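`CC(C)(C)[C:7]([N:8](C)[CH2:5][CH:3]=[CH2:2])=[CH2:6]>>CC(C)(C)/[C:7](=[N:8]\C)[CH2:6][CH2:2][CH:3]=[CH2:5]`

`C[N:8]([CH2:5][CH:3]=[CH2:2])[C:7](c1ccccn1)=[CH2:6]>>C/[N:8]=[C:7](\c1ccccn1)[CH2:6][CH2:2][CH:3]=[CH2:5]`

The two reactions shown share their class: either one, taken from left to right as drawn, is a Claisen-type [3,3]-sigmatropic rearrangement of an allyl vinyl or allyl aryl ether, sulfide or amine.

The tert-butyl member and the 2-pyridyl member share the same chain of six atoms, C2, C3, C5, N8, C7 and C6, and the same bonds change in each. The left-hand side is one molecule, a tertiary amine. Its N8 carries a methyl group, C5 and C7; C5 is bonded to C3, C3 is double-bonded to the end carbon C2, and C7 is double-bonded to the end carbon C6. The right-hand side is also one molecule, an imine. Its C7 is bonded to C6, C6 to C2, C2 to C3, and C3 is double-bonded to the end carbon C5.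

The new bond on the right-hand side is C6-C2, which forms, and N8-C5 breaks. C7-N8 and C5-C3 each rise to a double bond; C6-C7 and C3-C2 each drop to a single bond.

The one group changed is the one on C7: a carbon bearing three methyl groups in the tert-butyl member, and a six-membered ring with its nitrogen next to the carbon bonded to C7 in the 2-pyridyl member. On both sides, that group sits directly on C7, an atom whose bonds change.

The same structures, those optimised at B3LYP-D3(BJ)/def2-SVP, are used at both levels; either member's reaction energy is a difference between the reactant and the product, each at its lowest located minimum: right-hand side less left-hand side; lower means further towards the negative; at 1.0 kcal/mol or less apart, two reaction energies are too close to call; only the level changes; the reaction energies stay electronic and in the gas phase.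

The reaction energies at B3LYP-D3(BJ)/def2-SVP are -6.5 kcal/mol (the tert-butyl member) and -5.2 kcal/mol (the 2-pyridyl member), so that the tert-butyl member lies 1.3 kcal/mol lower.

The tert-butyl member's reaction energy at ωB97M-V/def2-TZVP amounts to -6.9 kcal/mol, the 2-pyridyl member's to -6.6 kcal/mol: too close to call, the difference being 0.3 kcal/mol.

The difference, the 2-pyridyl member's reaction energy less the tert-butyl member's, is itself a reaction energy: that of a formal exchange, the 2-pyridyl member's reaction run forwards and the tert-butyl member's run backwards.

On going from B3LYP-D3(BJ)/def2-SVP to ωB97M-V/def2-TZVP the reaction energy of the tert-butyl member shifts by -0.4 kcal/mol, the one of the 2-pyridyl member by -1.4 kcal/mol; with its sign, the difference is +1.3 kcal/mol before and +0.3 kcal/mol after the change, 1.0 kcal/mol apart.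

The count for this class covers 1,459 pairs built from 1,490 reactions: 0.7 kcal/mol is the median size of a difference's change, 1.1 kcal/mol that of a reaction energy's shift; in eight pairs out of ten the change is 1.5 kcal/mol or less; ranking is possible at B3LYP-D3(BJ)/def2-SVP for 1,071 pairs: at ωB97M-V/def2-TZVP the ranking comes out the same in 929, opposite in 1, too close to call in 141; that count includes this pair.

Looking ahead to the next pair of this class, carry the difference at B3LYP-D3(BJ)/def2-SVP over unchanged; eight times out of ten the difference at ωB97M-V/def2-TZVP lies within 1.5 kcal/mol of that; of the 1,071 ranked pairs the ranking survives in 929; one reaction energy alone shifts by 1.1 kcal/mol in the median, more than the 0.7 kcal/mol of a difference but short of double; whether either level is right in itself, these counts do not say.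

This pair: a change of 1.0 kcal/mol in the difference, within the 1.5 kcal/mol that covers eight pairs in ten; and a ranking is possible at B3LYP-D3(BJ)/def2-SVP (the tert-butyl member lower) but not at ωB97M-V/def2-TZVP.

How often such an estimate holds was counted on some computed cases of the class; for further cases it may hold less often.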